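Which bonds have to be made and broken in `C=CC[N+:9](=[CH2:1])[O-:3].O=C(C(F)(F)F)[CH:2]=[CH2:7]>>C=CC[N:9]1[CH2:1][CH2:7][C@H:2](C(=O)C(F)(F)F)[O:3]1`, and what reaction energy belongs to this step?

The bonds to make are C1-C7 and O3-C2, the two new bonds of the product side. The step drawn here, read from left to right, is a 1,3-dipolar cycloaddition of a nitrone to an alkene.

Start with the left side, which holds two molecules. The first, `C=CC[N+:9](=[CH2:1])[O-:3]`, is the nitrone: N9 carries a formal plus charge and a double bond to the methylene carbon C1, O3 carries a formal minus charge, and the substituent on N9 is an allyl group. The second, `[CH2:7]=[CH:2]C(=O)C(F)(F)F`, is the alkene, with its double bond between C7 and C2. C7 is a methylene end, and C2 bears the trifluoroacetyl group.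

The right side holds one molecule, `C=CC[N:9]1[CH2:1][CH2:7][C@H:2](C(=O)C(F)(F)F)[O:3]1`. No bond is drawn as breaking outright. Instead, C1-N9 drops to a single bond, and C7-C2 drops to a single bond. The atoms N9, C1, C7, C2 and O3 make up a ring of five atoms. N9 and O3 carry no formal charge on this side, and C2 is drawn as a stereocentre with one defined configuration.

The level is B3LYP-D3(BJ)/def2-SVP in the gas phase, for geometries and harmonic frequencies too; the class is one in which two molecules become one; for both reaction energies the reactant side's energy is taken off the product side's: a difference between the separate, relaxed molecules of the two sides; free energies are for ideal gases at 298.15 K, each species at 1 atm. This step's reaction energy: -30.3 kcal/mol in electronic energy, -12.3 kcal/mol in free energy; the correction is +18.0 kcal/mol. +14.9 kcal/mol is the entropy term by itself: two freely moving molecules have become one, which trades translation and rotation for vibration; zero-point energy and thermal enthalpy make up the other +3.1 kcal/mol of the correction. Across all classes, over 22,021 computed steps in which two molecules become one (none larger than 28 non-hydrogen atoms), the corrections centre on a median of +18.1 kcal/mol, with four in five between +16.1 kcal/mol and +19.7 kcal/mol; a step of an unknown class can go by this: add 18.1 kcal/mol to its electronic reaction energy, give or take 2.0 kcal/mol. The margin is too narrow for some kinds of joining, though, whose correction is only about 15 kcal/mol. Among 493 counted steps of this class the median correction is +17.5 kcal/mol; +16.6 kcal/mol to +18.5 kcal/mol holds four in five; this step's own correction lies inside that range. To estimate the reaction energy in free energy of a further step of this class, add 17.5 kcal/mol to its electronic reaction energy and allow 1.0 kcal/mol, as far as that range reaches from the median; a margin here is on the correction alone, not on the reaction energy's own accuracy. Worked on this step, the rule by the count of molecules gives -12.2 kcal/mol; computed: -12.3 kcal/mol; 0.1 kcal/mol apart, inside the count's margin of 2.0 kcal/mol. The class's rule yields -30.3 kcal/mol plus 17.5 kcal/mol, that is -12.8 kcal/mol, and leaves 0.5 kcal/mol to the computed -12.3 kcal/mol: inside the class's margin of 1.0 kcal/mol; here the coarser rule comes nearer.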